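`CC(C)O[C@@H:5]1[C:8](C)=[CH:9][O:3]1`

O3-C5 is the one bond that has to break in `CC(C)O[C@@H:5]1[C:8](C)=[CH:9][O:3]1>>CC(C)O/[CH:5]=[C:8](\C)[CH:9]=[O:3]`, and every other pair of atoms joined in the product is already joined in the reactant. The step drawn here, read from left to right, is a four-electron ring opening of a 2H-oxete. Reading the two sides of the drawing, C9-C8 drops to a single bond, O3-C9 rises to a double bond and C8-C5 rises to a double bond. The reactant carries a four-membered ring. C5 bears the isopropoxy group and a hydrogen, C8 bears a methyl group, and C9 bears a hydrogen.

That leaves us with some open questions on the board. How long is O3-C5 at the saddle point, and how far has its bond order moved there? Do the neighbouring ring bonds move with it? Does O3 take up charge as it leaves C5?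

For the reading of the bonds, the charges are IAO charges and the bond orders are of Wiberg's kind, in the IAO basis, at B3LYP-D3(BJ)/def2-SVP. We begin with O3-C5 at 1.50 Å at the reactant end of the path, and the optimised saddle point has O3-C5 at 2.02 Å at the transition state. O3-C5 stands at 55% of its change in bond order, with an O3-C5 bond order of 0.41. The other ring bonds at that point show an O3-C9 bond order of 1.35, a C8-C5 bond order of 1.11 and a C9-C8 bond order of 1.53.

Now the two ends of the breaking bond. On the oxygen side we find -0.41 e on O3 at the reactant end of the path and -0.49 e on O3 at the transition state. On the carbon side we find 0.28 e on C5 at the reactant end of the path and 0.25 e on C5 at the transition state.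

Where between reactant and product does this point lie? The saddle point is central, and the path runs in one stage.

How high is the climb to it, and how does it read from one method to the next? What follows is electronic energy with zero-point energy at ωB97X-D/def2-SVP on geometries from B3LYP-D3(BJ)/def2-SVP in the gas phase, with each barrier counted from the minimum at the reactant end of the path, wherever nothing else is named. Level after level on the same structures (the saddle point and the minima on both sides, from B3LYP-D3(BJ)/def2-SVP), the barrier in electronic energy with zero-point energy above the minimum at the reactant end of the path in the gas phase reads 10.2 kcal/mol at B3LYP-D3(BJ)/def2-SVP, 10.5 kcal/mol at B3LYP/6-31G(d), 9.7 kcal/mol at B3LYP-D3(BJ)/6-31G(d), 15.7 kcal/mol at M06-2X/def2-TZVP and 14.5 kcal/mol at ωB97X-D/def2-SVP.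

What happens to the climb once we surround the molecule with a continuum? The barrier, counted from the reactant at its lowest located minimum, falls by 1.5 kcal/mol on the way from the gas phase into the SMD (solvation model based on density) continuum model of acetonitrile, at B3LYP-D3(BJ)/def2-SVP, in electronic energy. The barrier, counted from the reactant at its lowest located minimum, moves by 0.6 kcal/mol on the way from the gas phase into the SMD (solvation model based on density) continuum model of toluene, at B3LYP-D3(BJ)/def2-SVP, in electronic energy: the two values count as about the same.

Where does the step end? We arrive at the open-chain product, with a reaction energy of -21.2 kcal/mol in electronic energy with zero-point energy between the minima at the two ends of the path at ωB97X-D/def2-SVP//B3LYP-D3(BJ)/def2-SVP in the gas phase.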